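Which bonds have to be made and broken in `CC(C)(C)[C@H:1]1[C:3](C)=[CH:5][C:8]1=O>>CC(C)(C)/[CH:1]=[C:3](/C)[CH:5]=[C:8]=O`? A sceptic reads the drawing with care and takes nothing else for granted. C8-C1 breaks, and the ring of the reactant opens there. Three more bonds change in the drawing: C3-C1 rises to a double bond, C8-C5 rises to a double bond, and C5-C3 drops to a single bond. The oxygen stays on C8, the tert-butyl group stays on C1, and the methyl group stays on C3. As drawn, from left to right, this step is an electrocyclic ring opening of a cyclobutenone to a vinylketene.

The drawing puts no price on any of this. How high is the saddle point? In which kind of energy is that height quoted? From which point is it counted? And where does the step end up?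

A convention has to stand before any number: unless the sentence names something else, read every energy as electronic energy at ωB97M-V/def2-TZVP on geometries from B3LYP-D3(BJ)/def2-SVP in the gas phase and every barrier as measured from the reactant at its lowest located minimum. On that footing, the step has a barrier of 34.3 kcal/mol in electronic energy above the reactant at its lowest located minimum at ωB97M-V/def2-TZVP//B3LYP-D3(BJ)/def2-SVP in the gas phase.

A bare electronic energy leaves the vibrations out, so what happens once they enter? Zero-point energy comes in next, and the step has a barrier of 32.5 kcal/mol in electronic energy with zero-point energy above the reactant at its lowest located minimum at ωB97M-V/def2-TZVP//B3LYP-D3(BJ)/def2-SVP in the gas phase. Is enthalpy a different matter? The calculation assigns the step a barrier of 32.6 kcal/mol in enthalpy above the reactant at its lowest located minimum at ωB97M-V/def2-TZVP//B3LYP-D3(BJ)/def2-SVP in the gas phase. Free energy is the next thing to ask about, and here the step has a barrier of 32.1 kcal/mol in free energy (harmonic, 1 atm) above the reactant at its lowest located minimum at ωB97M-V/def2-TZVP//B3LYP-D3(BJ)/def2-SVP in the gas phase. Another treatment of the vibrations brings a barrier of 32.4 kcal/mol in free energy (low modes after Grimme, 1 atm) above the reactant at its lowest located minimum at ωB97M-V/def2-TZVP//B3LYP-D3(BJ)/def2-SVP in the gas phase.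

One choice remains within free energy. For a dissolved species, the standard state of a free energy is the fixed concentration at which that species is taken to be present. What does a change of that reference do here? The step then has a barrier of 32.4 kcal/mol in free energy (low modes after Grimme, 1 M) above the reactant at its lowest located minimum at ωB97M-V/def2-TZVP//B3LYP-D3(BJ)/def2-SVP in the gas phase. Read as a shift, the barrier, counted from the reactant at its lowest located minimum, falls by 1.9 kcal/mol when free energy (low modes after Grimme, 1 M) takes the place of electronic energy at B3LYP-D3(BJ)/def2-SVP in the gas phase.

From where, though, does the count begin? A single molecule reacts here. The path itself has a minimum at its reactant end, and that is a starting point of its own. Counted from there, the step has a barrier of 34.3 kcal/mol in electronic energy above the minimum at the reactant end of the path at ωB97M-V/def2-TZVP//B3LYP-D3(BJ)/def2-SVP in the gas phase.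

Where does the step lead? The step has a 7.4 kcal/mol reaction energy in electronic energy between the minima at the two ends of the path at ωB97M-V/def2-TZVP//B3LYP-D3(BJ)/def2-SVP in the gas phase. The calculation gives a 5.4 kcal/mol reaction energy in electronic energy between the minima at the two ends of the path at B3LYP-D3(BJ)/def2-SVP in the gas phase.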